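In `CO[C:6]1=[CH:9]C[CH:8]=[CH:2]1.C[C:3]#[C:4]C#N>>CO[C:6]1=[CH:2][C@H:8]2C[C@@H:9]1[C:3](C)=[C:4]2C#N`, the methoxy group sits on C6, which is bonded to C9 and C2. C9 and C8 each carry one hydrogen and are linked through the ring methylene group. On the other partner, C3 bears a methyl group and C4 bears the cyano group.

Reading across the arrow, C9-C3 and C8-C4 form as new bonds. C6-C2 rises to a double bond. C9-C6 and C2-C8 each drop to a single bond. C3-C4, drawn triple on the left, stands as a double bond on the right. The step drawn here, read from left to right, is a Diels-Alder reaction with an alkyne as the dienophile.

Which level carries the geometries? The saddle point and the minima on both sides were optimised at B3LYP-D3(BJ)/def2-SVP in gas phase. At the saddle point the reacting atoms form a ring of six atoms: C9, C6, C2, C8, C4 and C3.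

How high does that saddle point stand, and what energy lies between the two sides? Unless something else is named, an energy here is an electronic energy at B3LYP-D3(BJ)/def2-SVP in the gas phase and a barrier is counted from the separated molecules. The calculation gives a barrier that comes to 12.9 kcal/mol in electronic energy above the separated molecules at B3LYP-D3(BJ)/def2-SVP in the gas phase. For the two sides it returns a reaction energy that comes to -36.7 kcal/mol in electronic energy between the separate, relaxed molecules of the two sides at B3LYP-D3(BJ)/def2-SVP in the gas phase.

What becomes of these numbers when the same geometries are taken to another level? The next one is B3LYP/def2-SVP, as a single point on those geometries. Here the saddle point comes with a barrier that comes to 21.7 kcal/mol in electronic energy above the separated molecules at B3LYP/def2-SVP//B3LYP-D3(BJ)/def2-SVP in the gas phase. The two sides are separated by a reaction energy that comes to -28.3 kcal/mol in electronic energy between the separate, relaxed molecules of the two sides at B3LYP/def2-SVP//B3LYP-D3(BJ)/def2-SVP in the gas phase. In electronic energy in the gas phase, the change from B3LYP-D3(BJ)/def2-SVP to B3LYP/def2-SVP//B3LYP-D3(BJ)/def2-SVP raises the barrier, counted from the separated molecules, by 8.8 kcal/mol.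

And the remaining level, ωB97X-D/def2-TZVP, again as a single point on the same geometries? Its computed profile has a barrier that comes to 20.1 kcal/mol in electronic energy above the separated molecules at ωB97X-D/def2-TZVP//B3LYP-D3(BJ)/def2-SVP in the gas phase. Between the two sides stands a reaction energy that comes to -37.1 kcal/mol in electronic energy between the separate, relaxed molecules of the two sides at ωB97X-D/def2-TZVP//B3LYP-D3(BJ)/def2-SVP in the gas phase. In electronic energy in the gas phase, the change from B3LYP-D3(BJ)/def2-SVP to ωB97X-D/def2-TZVP//B3LYP-D3(BJ)/def2-SVP raises the barrier, counted from the separated molecules, by 7.2 kcal/mol.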